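How high is the barrier when this amide turns over? Here is the molecule: `CCOC(=O)C[O:8][C:9](=[O:1])[C:5](=[O:2])[NH:7][c:6]1c(=O)cccc[cH:3]1`. Both geometries and energies stem from a neural network potential named OrbMol v2. Start with the axis, C5-N7. C5 carries O2 and is bonded to C9, and C9 carries O1 and O8, which leads through a methylene group to an ethyl ester. N7 carries H7 and C6, and C6 belongs to a tropone ring, with the ring ketone on one side of it and C3 on the other. The motion is a turn about the carbon-nitrogen bond of an N-aryl amide. No bond forms or breaks here, and start and end are drawn alike. That leaves a pair of carbonyls in a row at one end of the axis and a ring at the other, with the hydrogen on nitrogen between them.

The drawing leaves several things open. Which neighbour of N7 sits on the side of O2 at each end of the turn? Does N7 keep its bonds in one plane at the top of the barrier? What happens to the contact between H7 and O1? Do C9-C5 and N7-C6 stay put, or do they turn along? And do the end forms sit level?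

Take the torsions first. The side of O2 is held by C6 in the starting form and by H7 in the final form. In the starting form the torsion O2-C5-N7-H7 is about 175°, at the top of the barrier 108°, in the final form about 5°. The torsion angle O2-C5-N7-C6 runs from about -5° through -97° at the top of the barrier to about -165°. At the top of the barrier C6 and H7 straddle the carbonyl plane and lean away from O2.

Now the bonds and the geometry at the centre of the turn. C5-N7 passes from 1.36 Å in the starting form to 1.44 Å at the top of the barrier and to 1.37 Å in the final form. C5-O2 is 1.20 Å in the starting form, 1.19 Å at the top of the barrier and 1.21 Å in the final form. The sum of the three bond angles at N7 reads about 355° at the top of the barrier, against 360° in the starting form and 359° in the final form.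

On to the groups at the outer ends. The distance H7···O1 measures 2.6 Å at the top of the barrier, against 2.2 Å in the starting form and 3.8 Å in the final form. The twist about C9-C5 (zero when flat) reads about 35° at the top of the barrier, against about 5° in the starting form and about 40° in the final form. N7-C6 turns as well on the way, and the departure from flat about N7-C6 passes from about 45° through about 0° at the top of the barrier to about 30°.

Now the energies. Energies are gas-phase electronic energy, measured from the starting form. The turn costs a 10.3 kcal/mol barrier. The barrier is that of one initial conformer. The end lies at 0.3 kcal/mol against the start, which counts as level. Just one of the two ways over the top was computed. One last note on where these numbers come from. The potential was built to copy ωB97M-V with def2-TZVPD.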